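At the reactant end of the path, before any bond has started to change, there are two molecules, `CO[B:4](OC)[CH2:3]/[CH:7]=[CH:1]/C` and `C[CH:2]=[O:6]`. The whole step runs `CO[B:4](OC)[CH2:3]/[CH:7]=[CH:1]/C.C[CH:2]=[O:6]>>CO[B:4](OC)[O:6][C@H:2](C)[C@@H:1](C)[CH:7]=[CH2:3]`. As drawn, from left to right, this step is an allylboration of an aldehyde.

What does the boron partner bear at its reacting atoms? B4 carries two methoxy groups and is bonded to C3, its only carbon neighbour. C3 is a methylene carbon, joined to C7. C7 bears one hydrogen and is double-bonded to C1. C1 bears one hydrogen and a methyl group. The double bond is drawn trans, with C3 and the methyl group on opposite sides.

What does the aldehyde bear? C2 is the carbonyl carbon, double-bonded to O6. Its other two substituents are a methyl group and one hydrogen. O6 has no other neighbour.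

Which bonds form and which break? Two bonds form and one breaks. C1-C2 forms, joining the methyl-bearing end of the alkene to the carbonyl carbon. B4-O6 forms, joining boron to the carbonyl oxygen. C3-B4 breaks, parting boron from the methylene carbon.

What happens to the remaining bonds among these atoms? O6-C2 drops to a single bond. C1-C7 drops to a single bond. C7-C3 rises to a double bond. The carbon chain C1, C7, C3 thus keeps its three atoms, and its double bond now stands at the other end.

What stands at the product end? B4 still carries its two methoxy groups, and its third neighbour is now O6. O6 is bonded to C2, which keeps its methyl group and its hydrogen. C1 keeps its own methyl group and hydrogen, and its other two neighbours are C2 and C7. C3 is now a terminal methylene end, double-bonded to C7. C1 and C2 are neighbouring stereocentres in the product as drawn, each with one methyl group.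

What shape do the reacting atoms take on the way? At the saddle point C1, C2, O6, B4, C3 and C7 form a ring of six atoms, and that ring is a boat.

At B3LYP-D3(BJ)/def2-SVP in the gas phase: electronic energies, counted from the complex of the two partners; a bond's progress is the share made of its change in Wiberg bond order between the path's two ends. 15.5 kcal/mol up to the saddle point, -34.3 kcal/mol from end to end of the path. At the saddle point C1-C2 measures 2.25 Å (bond order 0.31), B4-O6 measures 1.56 Å (bond order 0.70) and C3-B4 measures 1.78 Å (bond order 0.65). There the three forming and breaking bonds have come 42% of their way on the mean; in its class, 67 steps computed alike, the median is 38% and eight of ten lie between 29% and 45%: this step lies inside that span. These steps split at their median reaction energy, -36.4 kcal/mol: the more downhill half has its saddle points at a median of 34%, the other half at 43%: in this class the bonds have come less far at the saddle points of the more downhill steps; this step is of the less downhill half. Beside two other classes computed alike, from the most downhill on, each with its median reaction energy and the median of how far the bonds have come at its saddle points: this step's class, 67 steps: -36.4 kcal/mol, 38%; a [3,3]-sigmatropic rearrangement of an allylic imidate to an amide (the Overman type), 90 steps: -19.1 kcal/mol, 45%; a [2+2] cycloreversion of a beta-lactone to a ketene and a carbonyl compound, 143 steps: +25.4 kcal/mol, 62%. A next step of this step's class has 9 points to allow for around the class's median: eight of ten or more of its steps keep within that; less far the more downhill that next step is.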